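The bonds to be made and broken are named by the atom labels of `[CH:8]#[N+:4][CH2-:9].COC(OC)[C:2]#[CH:3]>>COC(OC)[C:2]1=[CH:3][CH2:9][N:4]=[CH:8]1`. The step drawn here, read from left to right, is a 1,3-dipolar cycloaddition of a nitrile ylide to an alkyne. Two bonds form, C8-C2 and C9-C3, and none breaks as drawn. The nitrile ylide is a chain of three heavy atoms with a formal positive charge on N4 and a formal negative charge on C9. Its C8 carries one hydrogen and a triple bond to N4, and its C9 is a methylene end with a single bond to N4. The alkyne is terminal: C3 carries one hydrogen, and C2 carries a dimethoxymethyl group, a carbon with one hydrogen and two methoxy groups. The right side of the drawing holds one neutral molecule. It contains a five-membered ring of four carbons and one nitrogen. In this product C8 is bonded to C2 and has a double bond to N4. The C2-C3 bond is triple in the alkyne and double in the product. C9 is a ring methylene between N4 and C3, and the dimethoxymethyl group stands on C2. The comparison is of electronic energies in the gas phase; each reaction energy is taken between the separate, relaxed molecules of the two sides; both levels are run on one set of geometries, from B3LYP-D3(BJ)/def2-SVP. For this step the calculation gives a reaction energy of -95.8 kcal/mol at B3LYP-D3(BJ)/def2-SVP and of -89.8 kcal/mol at B3LYP-D3(BJ)/def2-TZVP, a shift of +6.0 kcal/mol. In this class, with 296 steps counted, the shift has its median at +5.6 kcal/mol; +5.1 kcal/mol to +6.4 kcal/mol holds eight of ten; this step is among those counted and lies inside that span. For a further step in this class, add 5.6 kcal/mol to the value at B3LYP-D3(BJ)/def2-SVP, and the result estimates its reaction energy at B3LYP-D3(BJ)/def2-TZVP; the margin is 0.8 kcal/mol, that span's farthest reach from its median; it is the shift's spread that the margin measures: how near either level comes to the true value is another matter. This step by the rule: -95.8 kcal/mol plus 5.6 kcal/mol comes to -90.2 kcal/mol; at B3LYP-D3(BJ)/def2-TZVP the calculation gives -89.8 kcal/mol; the difference, 0.4 kcal/mol, is inside the margin. On the same geometries the more reliable ωB97M-V/def2-TZVP gives this step a reaction energy of -98.2 kcal/mol.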